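The forecaster could see the drawn structures, the bonds that change, and the method and medium; no computed number was available to it. The reactants are `C[CH:5]1O[CH:1]1[CH3:6]`, a three-membered ring of C1, C5 and an oxygen with a methyl group on each ring carbon, and `O=C[CH:7]=[O:2]`, two aldehyde groups joined carbon to carbon. The product is one molecule, `C[CH:5](O[CH:1]=[CH2:6])[CH:7](C=O)[OH:2]`. Set side by side, the drawings show what must change. C5-C7 forms and O2-H6 forms, while C1-C5 breaks and C6-H6 breaks. C1-C6 rises to a double bond, and C7-O2 drops to a single bond. At the saddle point the reacting atoms C5, C1, C6, H6, O2 and C7 make a ring of six atoms.

The forecaster reasoned that breaking a carbon-carbon bond of the three-membered ring should be costly in itself. It thought that the ring oxygen would steady the charge developing on both ring carbons. The forecaster argued that the neighbouring formyl group would make the carbonyl partner a willing acceptor of the hydrogen and the carbon. The barrier was nonetheless expected to be high for a step of this kind. For the geometry, the forecaster pictured a saddle point shaped chiefly by the cleavage of C1-C5 and the attack of C5 on C7. H6 was expected to sit still partly on C6, so that its distance to O2 should remain stretched. The forecaster judged that release of energy would pull the saddle point toward the reactant side, while it thought that the needed stretching of the ring bond would pull it the other way. It therefore expected a transition state in the middle region.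

The RGD1 data set reports no path followed from this saddle point at a DFT level; it assigned the saddle point to this reaction with a trained classifier. The saddle point and the energies are the set's: electronic energies at B3LYP-D3/TZVP in the gas phase, each side as the set optimised it, each molecule on its own. Ours, at B3LYP-D3(BJ)/def2-SVP on the set's geometries, are the bond orders (Wiberg, IAO basis) and the IAO charges.

The geometry of the saddle point comes before the energies. For the new carbon-carbon contact the optimised structure has C5-C7 measuring 2.15 Å at the transition state; the forecast of 2.00 Å for C5-C7 came out 0.15 Å too short, which counts as a hit. The hydrogen is next, and the same structure shows O2-H6 measuring 1.29 Å. The forecast of 1.40 Å for O2-H6 came out 0.11 Å too long, which counts as a hit. The two bonds that break appear as C1-C5 measuring 1.94 Å and C6-H6 measuring 1.31 Å.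

The bond orders say how far each bond has changed. Among the forming bonds, C5-C7 has made 47% of its change in bond order, and O2-H6 has made 45% of its change in bond order. Among the breaking bonds, C1-C5 has made 61% of its change in bond order, and C6-H6 has made 50% of its change in bond order. For all four, the four forming and breaking bonds have made 51% of their change in bond order on average, and the calculation adds a synchronicity of 0.93 at the transition state. On the position of the saddle point: the blind forecast that the transition state would be central holds: this is a central transition state.

The energies remain. Between the two sides the calculation finds a reaction energy of -22.3 kcal/mol. The back reaction faces a reverse barrier above the product that comes to 71.9 kcal/mol. The forward step has a barrier above the separate reactants that comes to 49.6 kcal/mol; the blind forecast of 55.0 kcal/mol for the barrier came out 5.4 kcal/mol too high.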